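`CC(=O)O[C:7]1=[C:8](C)[N:2](c2ccccc2)[C:4](=[O:9])[C:3]1=[O:10]`

Both reactions share the same skeleton and the same bond changes. Each starts from a five-membered ring of C7, C8, N2, C4 and C3, with a phenyl group on N2, a methyl group on C8, and carbonyl groups at C4 and C3 standing side by side. In each reaction two bonds of the ring break, N2-C4 and C4-C3, and C4 departs with O9 as carbon monoxide. An open chain remains. Along the way N2-C8 rises to a double bond, C3-C7 rises to a double bond, C4-O9 rises to a triple bond, and C7-C8 drops to a single bond.

One thing differs, the group on C7. The acetoxy member starts from `CC(=O)O[C:7]1=[C:8](C)[N:2](c2ccccc2)[C:4](=[O:9])[C:3]1=[O:10]` and the methoxy member from `CO[C:7]1=[C:8](C)[N:2](c2ccccc2)[C:4](=[O:9])[C:3]1=[O:10]`. The open chains are `CC(=O)O[C:7](/[C:8](C)=[N:2]/c1ccccc1)=[C:3]=[O:10]` and `CO[C:7](/[C:8](C)=[N:2]/c1ccccc1)=[C:3]=[O:10]`. C7 neither gains nor loses a bond of its own, yet two of its bonds change order. It is bonded to C3, and C3 loses its bond to C4. C8 stands between C7 and N2.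

Several questions are open. Does the exchange of methoxy for acetoxy alter the height of the barrier to losing carbon monoxide? Does it alter how far each breaking bond has come at the saddle point? Does it alter the charge on C3, or where the step ends?

The barrier comes up for inspection here. Energies are given in electronic energy at ωB97M-V/def2-TZVP//B3LYP-D3(BJ)/def2-SVP in the gas phase, unless something else is named, and a barrier is counted from the minimum at the reactant end of the path. In the calculation, going from the methoxy member to the acetoxy member lowers the barrier in electronic energy above the minimum at the reactant end of the path at ωB97M-V/def2-TZVP//B3LYP-D3(BJ)/def2-SVP in the gas phase by 1.1 kcal/mol, from 44.6 kcal/mol to 43.5 kcal/mol.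

The next matter is the transition state of each member. Bond orders are Wiberg bond orders in the IAO basis and charges are IAO charges, at B3LYP-D3(BJ)/def2-SVP. The bond at the neighbour of C7 is C4-C3, and the next bond to ask about is N2-C4, across C8. How far has each of them broken in the two members, and what charges do N2 and C4 carry? The computed structures answer together: the two members are about the same in the share of its change in bond order that N2-C4 has made, the share of its change in bond order that C4-C3 has made, the charge on N2 and the charge on C4, all at the transition state. Where on the path does the saddle point lie? Here the transition state is late in both members.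

What charge does C3 carry, directly beside the varied group? The methoxy member has a charge of 0.42 e on C3 at the transition state of the methoxy member, and the acetoxy member has a charge of 0.44 e on C3 at the transition state of the acetoxy member.

Where does the step end? In the calculation, the reaction energy in electronic energy between the minima at the two ends of the path at ωB97M-V/def2-TZVP//B3LYP-D3(BJ)/def2-SVP in the gas phase for the methoxy member, 31.4 kcal/mol, and that for the acetoxy member, 30.7 kcal/mol, are about the same.

A second pair of barriers closes the comparison. The methoxy member has a 47.1 kcal/mol barrier in electronic energy above the minimum at the reactant end of the path at B3LYP-D3(BJ)/def2-SVP in the gas phase for the methoxy member. The acetoxy member has a 45.8 kcal/mol barrier in electronic energy above the minimum at the reactant end of the path at B3LYP-D3(BJ)/def2-SVP in the gas phase for the acetoxy member.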